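In `C1COC([N+:2]([CH-:3][CH:8]=[CH2:4])=[CH2:5])O1>>C1COC([N:2]2[CH:3]=[CH:8][CH2:4][CH2:5]2)O1`, the groups on the reacting atoms of the open-chain starting molecule can be read directly from the drawing. Nitrogen N2 carries the formal positive charge and has three carbon neighbours: C5, C3 and the carbon of a dioxolane ring that stands between that ring's two oxygens. C5 is a methylene end, joined to N2 by a double bond. C3 carries the formal negative charge, one hydrogen and a vinyl group, whose inner carbon is C8 and whose terminal methylene carbon is C4. The reaction joins the two methylene ends: the C5-C4 bond forms and closes the chain on itself. In the same step, N2-C5 drops to a single bond, C8-C4 drops to a single bond, and C3-C8 rises to a double bond. The product is neutral, and its new ring has five atoms. In that ring, C4 and C5 are methylene groups bonded to each other, while C3 and C8 each bear one hydrogen.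

The numbers of 35 reactions of our own computing, each, as drawn, a 1,5-electrocyclisation of a C-vinyl azomethine ylide, stand together on a card (a summary in numbers, counted over reactions of one class) of this reaction's class; without exception they start from an azomethine ylide with a CH2 end, a vinyl group as the only group on its other carbon and a carbon group other than methyl on nitrogen. Energies are electronic energies at ωB97M-V/def2-TZVP//B3LYP-D3(BJ)/def2-SVP in the gas phase; a barrier counts from the minimum at the reactant end of the path. With 8.1 kcal/mol as their median, eight of ten of the card's barriers fall between 7.6 kcal/mol and 9.4 kcal/mol. How far the median of the others carries as an estimate, the members show: left out in turn and given it, they are missed by 0.8 kcal/mol on the mean; for 89% of them it lies within two kcal/mol. This reaction's own estimate, made without it, is 8.1 kcal/mol. The barrier that the calculation finds for this reaction is 8.6 kcal/mol. Against the card's middle eight tenths this barrier lies inside the span. The estimate missed by 0.5 kcal/mol, too low; that is smaller than the card's mean error of 0.8 kcal/mol. At the saddle point, C5-C4 measures 2.46 Å to 2.52 Å in eight of ten of the card's reactions, 2.49 Å by the card's estimate and 2.48 Å in the calculation.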